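`C/[N:2]=[N+:4](\C)[N-:6]C(=O)C(F)(F)F.N#CC[CH:3]=[CH2:9]`

Notes to self on this step. N2 carries a methyl group, N4 in the middle carries another, and N6 carries the trifluoroacetyl group. On the alkene, C3 bears the cyanomethyl chain and C9 is the bare methylene end. The whole step as drawn is `C/[N:2]=[N+:4](\C)[N-:6]C(=O)C(F)(F)F.N#CC[CH:3]=[CH2:9]>>C[N:2]1[N:4](C)[N:6](C(=O)C(F)(F)F)[C@H:3](CC#N)[CH2:9]1`.

The step drawn here, read from left to right, is a 1,3-dipolar cycloaddition of an azimine to an alkene.

The new bonds are N2-C9 and N6-C3. N2-N4 drops to a single bond, and so does C9-C3. The product is a five-membered ring with three nitrogens in a row. The transition state on this path is exo.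

From the structures alone, the forecaster reasoned that the acyl group would stabilise the dipole and raise its activation demand. It expected the alkene to bring no electronic push. The forecaster expected the cost of bending the dipole and distorting the alkene to be moderate, but this should be no fast cycloaddition. For the energy of the whole step, the forecaster reasoned that two new sigma bonds would replace one carbon-carbon pi bond and the delocalised nitrogen pi system. It thought the adjacent nitrogen-nitrogen single bonds of the ring would be weak. The step should come out moderately exothermic yet comfortably negative.

From here on, unless something else is named, an energy here is an electronic energy at ωB97M-V/def2-TZVP on geometries from B3LYP-D3(BJ)/def2-SVP in the gas phase, and a barrier is counted from the separated molecules. The calculation gives a 12.7 kcal/mol barrier in electronic energy above the separated molecules at ωB97M-V/def2-TZVP//B3LYP-D3(BJ)/def2-SVP in the gas phase. The blind forecast of 21.0 kcal/mol for the barrier in electronic energy above the separated molecules at ωB97M-V/def2-TZVP//B3LYP-D3(BJ)/def2-SVP in the gas phase was 8.3 kcal/mol too high.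

Now through the kinds of energy, one at a time. Zero-point energy comes next, with a 14.3 kcal/mol barrier in electronic energy with zero-point energy above the separated molecules at ωB97M-V/def2-TZVP//B3LYP-D3(BJ)/def2-SVP in the gas phase. Enthalpy gives a 13.6 kcal/mol barrier in enthalpy above the separated molecules at ωB97M-V/def2-TZVP//B3LYP-D3(BJ)/def2-SVP in the gas phase.

The free energy of activation is the free energy of the saddle point minus that of the starting point, with enthalpy and the temperature-weighted entropy term both included. The harmonic treatment yields a 28.4 kcal/mol barrier in free energy (harmonic, 1 atm) above the separated molecules at ωB97M-V/def2-TZVP//B3LYP-D3(BJ)/def2-SVP in the gas phase. Treating the low modes after Grimme yields a 28.7 kcal/mol barrier in free energy (low modes after Grimme, 1 atm) above the separated molecules at ωB97M-V/def2-TZVP//B3LYP-D3(BJ)/def2-SVP in the gas phase. With the standard state changed, the harmonic value becomes a 26.5 kcal/mol barrier in free energy (harmonic, 1 M) above the separated molecules at ωB97M-V/def2-TZVP//B3LYP-D3(BJ)/def2-SVP in the gas phase. The Grimme value becomes a 26.8 kcal/mol barrier in free energy (low modes after Grimme, 1 M) above the separated molecules at ωB97M-V/def2-TZVP//B3LYP-D3(BJ)/def2-SVP in the gas phase.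

Where does the count start? Up to now it has started at the separated molecules, but the two partners also form a complex. Counted from that complex, the saddle point has an 18.2 kcal/mol barrier in electronic energy above the complex of the two partners at ωB97M-V/def2-TZVP//B3LYP-D3(BJ)/def2-SVP in the gas phase. That zero also carries a 23.5 kcal/mol barrier in free energy (harmonic, 1 atm) above the complex of the two partners at ωB97M-V/def2-TZVP//B3LYP-D3(BJ)/def2-SVP in the gas phase. Counted from the complex of the two partners the barrier in electronic energy at B3LYP-D3(BJ)/def2-SVP in the gas phase is 8.8 kcal/mol higher than counted from the separated molecules. One caution: in a basis of this size each partner borrows the other's basis functions once the two are close, which lowers the complex and the transition state by a few kcal/mol against the separated molecules (basis-set superposition).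

Last, where the step leads. The path has a reaction energy in electronic energy between the minima at the two ends of the path at ωB97M-V/def2-TZVP//B3LYP-D3(BJ)/def2-SVP in the gas phase that comes to -32.7 kcal/mol. The path also has a reaction energy in electronic energy between the minima at the two ends of the path at B3LYP-D3(BJ)/def2-SVP in the gas phase that comes to -29.4 kcal/mol. The two sides show a reaction energy in electronic energy between the separate, relaxed molecules of the two sides at ωB97M-V/def2-TZVP//B3LYP-D3(BJ)/def2-SVP in the gas phase that comes to -47.1 kcal/mol. The blind forecast of -27.0 kcal/mol for the reaction energy in electronic energy between the separate, relaxed molecules of the two sides at ωB97M-V/def2-TZVP//B3LYP-D3(BJ)/def2-SVP in the gas phase was 20.1 kcal/mol too high.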